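`[CH2:8]=[S+:3][O-:1].CC/[CH:4]=[CH:2]/C=O>>CC[C@H:4]1[CH2:8][S:3][O:1][C@@H:2]1C=O`

`[CH2:8]=[S+:3][O-:1].O=C/[CH:2]=[CH:4]/c1ccco1>>O=C[C@H:2]1[O:1][S:3][CH2:8][C@@H:4]1c1ccco1`

The two reactions shown share their class: either one, taken from left to right as drawn, is a 1,3-dipolar cycloaddition of a sulfine (a thiocarbonyl oxide) to an alkene.

The ethyl member and the 2-furyl member start from the same sulfine, in which the methylene carbon C8 is doubly bonded to S3 and S3 carries O1, and both alkene partners hold a formyl group on C2. On the left-hand side of the ethyl member, this sulfine stands beside an alkene with the double bond C4-C2 and an ethyl group on C4. On the left-hand side of the 2-furyl member, the alkene has a 2-furyl group on C4 in that place. On the right-hand side of each member stands one molecule, a ring of five atoms that runs C4, C8, S3, O1, C2 and closes back on C4. The right-hand side has two bonds that the left-hand side lacks: C8-C4 forms and O1-C2 forms. C8-S3 drops to a single bond and C4-C2 drops to a single bond. The formal charges on S3 and O1 are gone. The one group exchanged between the members sits directly on C4, an atom whose bonds change, on both sides of the reaction; on the right-hand side, C4 is the ring carbon bonded to C8 and C2.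

A reaction energy is, for both members, the difference between the separate, relaxed molecules of the two sides, left-hand side subtracted from right-hand side; the same structures, those optimised in the gas phase, are used in both media; the four reaction energies are electronic energies, computed at B3LYP-D3(BJ)/def2-SVP; two reaction energies within 1.0 kcal/mol of each other are too close to call; otherwise the more negative one is named as the lower.

In the gas phase, -40.7 kcal/mol is computed as the reaction energy of the ethyl member, -35.2 kcal/mol as that of the 2-furyl member, so that the ethyl member lies 5.5 kcal/mol lower.

For the reaction energy in a conductor-like polarizable continuum model of acetonitrile the calculation returns -36.2 kcal/mol for the ethyl member and -29.8 kcal/mol for the 2-furyl member: the ethyl member is lower in reaction energy by 6.4 kcal/mol.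

Run the 2-furyl member's reaction forwards and the ethyl member's backwards, on paper: the energy of that exchange is the 2-furyl member's reaction energy less the ethyl member's.

The shifts from the gas phase to the conductor-like model of acetonitrile are +4.5 kcal/mol (the ethyl member) and +5.4 kcal/mol (the 2-furyl member); the difference between the two changes by 0.9 kcal/mol, from +5.5 kcal/mol to +6.4 kcal/mol.

For 480 pairs from 376 reactions of the class, one reaction energy shifts by 3.4 kcal/mol and a pair's difference by 0.6 kcal/mol (median sizes); in eight pairs out of ten the difference changes by 1.1 kcal/mol at most; for the 374 pairs that can be ranked in the gas phase, the ranking in the conductor-like model of acetonitrile is the same in 338, reversed in none and too close to call in 36; this pair was itself counted.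

If a further pair from the class is to be judged, the difference in the conductor-like model of acetonitrile can be put equal to the one in the gas phase, a rule that is off by 1.1 kcal/mol or less eight times out of ten; the lower member stays the lower in 338 of 374 pairs that can be ranked; one reaction energy alone shifts by 3.4 kcal/mol in the median, at least double the 0.6 kcal/mol of a difference; the accuracy of the continuum model is not what these counts test.

This pair: a change of 0.9 kcal/mol in the difference, within the 1.1 kcal/mol that covers eight pairs in ten; the ethyl member stays the lower member, in the gas phase and in the conductor-like model of acetonitrile.

How often such an estimate holds was counted on some computed cases of the class; for further cases it may hold less often.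

A basis as small as def2-SVP describes oxidised sulfur poorly. The gas-phase reaction energies are better taken from ωB97M-V/def2-TZVP, which on the same geometries gives -32.2 kcal/mol for the ethyl member and -29.0 kcal/mol for the 2-furyl member.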